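What the forecaster had in hand were the structures and the bonds that change: `c1(NC(=O)[C:3](=O)[O-:5])cccc(/C=C/c2ccccc2)n1.c1c(ccc(c1)F)[CH2:6][Br:9]>>c1c([CH2:6][O:5][C:3](=O)C(Nc2cccc(/C=C/c3ccccc3)n2)=O)ccc(F)c1.[Br-:9]`. It had no number from the calculation, neither a barrier nor a length.

Take the left side as drawn. The substrate carries its negative charge on O5, one of the two oxygens on C3. C3 is joined to the amide carbonyl carbon, and the amide nitrogen sits on a pyridine ring that bears a styryl arm. The fluorobenzyl bromide has Br9 on the methylene carbon C6, and fluorine stands para to that carbon on the ring. On the right O5 is bonded to C6, an ester stands where the carboxylate was, and bromide is on its own. One bond forms and one breaks: O5-C6 forms, C6-Br9 breaks.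

As drawn, the step is an SN2 attack on an alkyl halide by a carboxylate.

From these structures the forecaster reasoned that the amide carbonyl next to C3 would pull charge out of the carboxylate. The forecaster judged that the amide hydrogen could tie up a carboxylate oxygen as well. Both effects should weaken O5 as an attacker and should raise the barrier. The forecaster argued that the ring on C6 should ease the transition state and that bromide should be a good leaving group. It expected a barrier above that of a strong alkoxide and beneath what a neutral attacker would face. The forecaster pictured a transition state loosened by the benzylic centre. It expected C6-Br9 to be stretched there beyond its normal length and O5-C6 to be long beside the bond in the product ester.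

Behind the energies and structures stands OrbMol v2 (a neural network potential). Gas-phase electronic energy is meant, counted from the partners' complex, unless noted.

How high is the step? The calculation returns a barrier of 19.2 kcal/mol; the blind guess of 16.0 kcal/mol for the barrier proved 3.2 kcal/mol too low. The path was traced from one initial conformer.

Now for the bonds themselves. GFN2-xTB gave charges and Wiberg bond orders. The saddle point has O5-C6 with a bond order of 0.35 at the saddle, C6-Br9 with a bond order of 0.44 and C3-O5 with a bond order of 1.39. The atoms O5, C6 and Br9 make an angle O5-C6-Br9 of 162° in the transition state. As for the two partners, the substrate has given up charge at the transition state, and the fluorobenzyl bromide has taken up charge at the saddle point.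

The lengths come next, with the carbon-bromine bond taken up now. The reactant side has C6-Br9 measuring 1.98 Å at the path's reactant end. In the optimised saddle point the computation shows C6-Br9 at 2.57 Å at the transition state; the guess of 2.38 Å for C6-Br9 came out 0.19 Å too short.

The other length to read belongs to the new bond. The product has O5-C6 measuring 1.46 Å at the path's product end. The saddle point itself has O5-C6 at 1.97 Å in the transition state; the guess of 2.03 Å for O5-C6 ended up 0.06 Å too long. The potential mimics ωB97M-V in def2-TZVPD.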